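Before any energy, what does the drawing itself settle? `Fc1ccc([N:2]=[N+:9]=[N-:1])cc1.c1ccc(C[C:4]#[CH:7])nc1>>Fc1ccc(-[n:2]2[n:9][n:1][c:4](Cc3ccccn3)[cH:7]2)cc1` N2 carries a fluorophenyl ring, with the fluorine opposite the nitrogen; N9 stands in the middle of the chain and N1 at its open end. On the other partner, C4 carries a methylene group leading to a pyridine ring, attached at the ring carbon next to the ring nitrogen, and C7 carries a hydrogen. Two new bonds are drawn: N2-C7 forms, and N1-C4 forms. The product has a new five-membered ring, with the fluorophenyl ring on one of its nitrogens and the methylene group on one of its carbons. The step drawn here, read from left to right, is a 1,3-dipolar cycloaddition of an azide to an alkyne.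

An energy needs a stated origin. The saddle point and the minima on both sides were optimised at B3LYP-D3(BJ)/def2-SVP, and every other level here is a single point on those geometries. The setting, unless another is named: electronic energy, B3LYP-D3(BJ)/def2-SVP, the gas phase, with a barrier measured from the separated molecules. How high is the barrier of this step? What does a change of level do to that answer, and by how much?

Begin with the level that shares its basis set with the level of the geometries. With B3LYP-D3(BJ)/def2-SVP as the reference, ωB97X-D/def2-SVP//B3LYP-D3(BJ)/def2-SVP gives a barrier, counted from the separated molecules, that is 4.3 kcal/mol higher, in electronic energy in the gas phase. Now take a level that differs in functional and in basis set. With B3LYP-D3(BJ)/def2-SVP as the reference, PBE0-D3(BJ)/def2-TZVP//B3LYP-D3(BJ)/def2-SVP gives a barrier, counted from the separated molecules, that is 2.5 kcal/mol higher, in electronic energy in the gas phase. One more level remains, again with its own functional and basis set. With B3LYP-D3(BJ)/def2-SVP as the reference, M06-2X/6-311+G(d,p)//B3LYP-D3(BJ)/def2-SVP gives a barrier, counted from the separated molecules, that is 5.8 kcal/mol higher, in electronic energy in the gas phase.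

Shifts are differences, and a careful reader still has to see the barriers themselves, taken in the same order. The starting point is a barrier of 15.0 kcal/mol at B3LYP-D3(BJ)/def2-SVP in the gas phase, in electronic energy, above the separated molecules. Next stands a barrier of 19.3 kcal/mol at ωB97X-D/def2-SVP//B3LYP-D3(BJ)/def2-SVP in the gas phase, in electronic energy, above the separated molecules. The calculation then has a barrier of 17.5 kcal/mol at PBE0-D3(BJ)/def2-TZVP//B3LYP-D3(BJ)/def2-SVP in the gas phase, in electronic energy, above the separated molecules. The remaining single point brings a barrier of 20.8 kcal/mol at M06-2X/6-311+G(d,p)//B3LYP-D3(BJ)/def2-SVP in the gas phase, in electronic energy, above the separated molecules.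

What about the two ends of the step, the product against the two reactants? Here the starting point is a -72.6 kcal/mol reaction energy at B3LYP-D3(BJ)/def2-SVP in the gas phase, in electronic energy, between the separate, relaxed molecules of the two sides. Then comes a -79.3 kcal/mol reaction energy at ωB97X-D/def2-SVP//B3LYP-D3(BJ)/def2-SVP in the gas phase, in electronic energy, between the separate, relaxed molecules of the two sides. The third entry is a -75.5 kcal/mol reaction energy at PBE0-D3(BJ)/def2-TZVP//B3LYP-D3(BJ)/def2-SVP in the gas phase, in electronic energy, between the separate, relaxed molecules of the two sides. The series closes with a -71.6 kcal/mol reaction energy at M06-2X/6-311+G(d,p)//B3LYP-D3(BJ)/def2-SVP in the gas phase, in electronic energy, between the separate, relaxed molecules of the two sides.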